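I start with the drawing, `C[CH2:1][C:7](=O)[CH:6]=[N+:5]=[N-:9]`. C7 is a carbonyl carbon. On one side it carries C1, the methylene of an ethyl group. On the other side it carries C6, a carbon with one hydrogen. C6 is joined to N5, and N5 is joined to the terminal N9. N5 is drawn with a positive formal charge, N9 with a negative one.

Now the products, `C[CH2:1][CH:6]=[C:7]=O` and `[N:5]#[N:9]`. The two nitrogens leave as one molecule. C1 no longer sits on C7; it sits on C6. C7 keeps its oxygen and is now drawn with two double bonds.

I list the changes. C6-N5 breaks. C1-C7 breaks. C1-C6 forms. C7-C6 is drawn single in the reactant and rises to a double bond in the product. N5-N9 rises from a double to a triple bond. The ethyl group moves from one carbon to its neighbour while the nitrogens go.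

My questions are these. Does the nitrogen leave while the ethyl group shifts, or does one event come ahead of the other? Where on the path does the transition state lie? How high is it? Is there a stop on the way?

I need conventions. For the bonds, by bond order is meant the Wiberg bond order in the IAO basis. For the energies, barriers are counted from the minimum at the reactant end of the path; unless something else is named they are given in electronic energy, in the gas phase, at B3LYP-D3(BJ)/def2-SVP.

I take the shape of the path as my starting question. The calculation finds that the path runs in one stage. No resting place, then.

Next the sequence. I compare the leaving nitrogen with the old anchor of the ethyl group: along the path C6-N5 changes before C1-C7. I compare it with the new anchor as well: along the path C1-C6 lags behind C6-N5.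

I want positions for that. In the calculation C6-N5 reaches half of its change at 17% of the stretch of the path in which the bonds change. For the old anchor, C1-C7 reaches half of its change at 61% of that stretch.

Now the top of the path. Here I look at three things: how much of the tie between C6 and N5 remains, how firmly C1 still holds on to C7, and how close C1 stands to C6. At the saddle point, 38% into the stretch of the path in which the bonds change, the electronic energy at B3LYP-D3(BJ)/def2-SVP in the gas phase stands at 44.5 kcal/mol above the minimum at the reactant end of the path; C1-C6 is 2.23 Å long (bond order 0.18), C1-C7 is 1.60 Å long (0.80), C6-N5 is 2.18 Å long (0.22).

How is that placed? By the computed bond orders, judged by how far the bond changes have come, the transition state is early.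

The height is my next question. The climb comes out as a 44.5 kcal/mol barrier in electronic energy above the minimum at the reactant end of the path at B3LYP-D3(BJ)/def2-SVP in the gas phase. On the same geometries a second method yields a 34.1 kcal/mol barrier in electronic energy above the minimum at the reactant end of the path at ωB97M-V/def2-TZVP//B3LYP-D3(BJ)/def2-SVP in the gas phase.

What remains is the far side of the path. There I look at the ethyl group: where C1 stands relative to C6 and to C7, and how distant N5 is from C6. I also want the energy relative to my starting minimum. At the product end, 99% into the stretch of the path in which the bonds change, the electronic energy at B3LYP-D3(BJ)/def2-SVP in the gas phase stands at 4.0 kcal/mol below the minimum at the reactant end of the path; C1-C6 is 1.57 Å long (bond order 0.91), C1-C7 is 2.15 Å long (0.08), C6-N5 is 2.94 Å long (0.00).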